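`C[C:5]([CH3:7])=[C:6](C)[C:2](C1CC1)=[O:1]>>C[C:5](=[CH2:7])/[C:6](C)=[C:2](/C1CC1)[OH:1]`

`C[C:5]([CH3:7])=[C:6](C)[C:2](c1ccccc1)=[O:1]>>C[C:5](=[CH2:7])/[C:6](C)=[C:2](/c1ccccc1)[OH:1]`

The two reactions drawn here belong to one class: read from left to right, each is a [1,5] sigmatropic shift of hydrogen from a methyl group, cis to the carbonyl group, to the oxygen of an enone or enal, giving a dienol.

The cyclopropyl member and the phenyl member share one reacting chain. Each starts from an enone whose carbonyl carbon C2, double-bonded to O1, is joined to C6. C6 carries a methyl group and is double-bonded to C5, and C5 carries two methyl groups, one of them C7, which bears the migrating hydrogen H7. In each reaction the H7-O1 bond forms and the H7-C7 bond breaks. As drawn, the chain changes in the same step: C7-C5 rises to a double bond, C5-C6 drops to a single bond, C6-C2 rises to a double bond, and C2-O1 drops to a single bond. The one group that is changed stands directly on C2, an atom of this chain that belongs to C6-C2 and to C2-O1 and to neither the forming nor the breaking bond to H7. The cyclopropyl member has a three-membered carbon ring there; the phenyl member has a six-membered benzene ring, each attached through one ring carbon. Each product is a dienol with a hydroxyl group at O1 on C2, beside the ring, and with C7 as a terminal methylene carbon on C5.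

Both members' barriers are counted from the reactant at its lowest located minimum; gaps of 1.0 kcal/mol or less are left uncalled; both media use one set of geometries, optimised in the gas phase; every barrier below is an electronic energy at B3LYP-D3(BJ)/def2-SVP. In the gas phase one finds a barrier of 26.5 kcal/mol for the cyclopropyl member and of 28.2 kcal/mol for the phenyl member: the two lie 1.7 kcal/mol apart, and the cyclopropyl member has the lower barrier. In a conductor-like polarizable continuum model of acetonitrile the calculation gives 27.6 kcal/mol for the cyclopropyl member and 29.3 kcal/mol for the phenyl member: the cyclopropyl member has the lower barrier, by 1.7 kcal/mol. Between the gas phase and the conductor-like model of acetonitrile the two barriers move by +1.1 kcal/mol (the cyclopropyl member) and +1.1 kcal/mol (the phenyl member); the gap, the phenyl member's barrier less the cyclopropyl member's, stays at +1.7 kcal/mol: unchanged to the tenth. With 148 pairs of 120 reactions of this class counted, 1.1 kcal/mol is the median size of a barrier's move and 0.2 kcal/mol that of a gap's; eight of ten gaps move by 0.4 kcal/mol or less; taken over the 54 pairs whose gap is called in the gas phase: the same order in the conductor-like model of acetonitrile in 44, the other order in none, too close to call in 10; this pair is one of those counted. Turning to a further pair of the class, the gap in the conductor-like model of acetonitrile is usually found within 0.4 kcal/mol of the gap in the gas phase; a barrier by itself moves by 1.1 kcal/mol in the median, at least twice as far as a gap (0.2 kcal/mol); none of these numbers says how accurate the continuum model is. With 0.0 kcal/mol, the move of this pair's gap lies within the allowance of 0.4 kcal/mol; and the order stands: the lower barrier is the cyclopropyl member's in the gas phase and in the conductor-like model of acetonitrile.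

How often such an estimate holds was counted on some computed cases of the class; for further cases it may hold less often.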